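On seeing the two structures, the forecaster thought of a three-atom chain adding across a carbon-carbon double bond in one event. The drawn structures fix the bookkeeping. Partner A is `[N-:5]=[N+:8]=[O:1]`, which bears O1, N5 and N8, and partner B is `C[C:3](C)=[CH:2]C=O`, which bears C2 and C3. The product `CC1(C)ON=N[C@H]1C=O` is a ring of five atoms as drawn, built from the three atoms of one molecule and the two alkene carbons of the other. In the labelled reaction `[N-:5]=[N+:8]=[O:1].C[C:3](C)=[CH:2]C=O>>C[C:3]1(C)[O:1][N:8]=[N:5][C@H:2]1C=O` the bond O1-C3 forms and the bond N5-C2 forms. C3 carries two methyl groups, and C2 carries one hydrogen and the aldehyde group.

The forecaster reasoned that the triatomic molecule is very strongly bound and would therefore be a reluctant reagent. It reasoned that the frontier orbitals of the two molecules would lie widely apart in energy, and that the climb should exceed that of commoner three-atom reagents. The forecaster judged that the s-cis arrangement of the enal would add a further increment to the climb. For the geometry, the forecaster argued that the two methyl groups on C3 would impede the approach of O1, and that they would support partial positive character at C3. The contact of O1 with C3 was therefore expected to stay long at the saddle point. The forecaster pictured N5 as the nucleophilic end of the chain, probably mistakenly, since in nitrous oxide that role usually falls to the oxygen, and it reasoned that C2 would be the more accessible alkene carbon. The contact of N5 with C2 was accordingly expected to be the tighter of the two. On the look of the saddle point, the forecaster assumed that ring closure would release only a moderate amount of energy, since strong bonds within the chain would be traded for two single bonds. The saddle point should then lie midway along the path.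

The geometry comes first. At the optimised saddle point the reacting atoms form a ring of five atoms, with the enal s-cis, and the oxygen end shows an O1-C3 distance of 2.01 Å at the transition state. For this contact, the forecast of 2.45 Å for O1-C3 is 0.44 Å longer than the calculated value. The nitrogen end of the same structure has an N5-C2 distance of 2.04 Å. The forecast of 2.10 Å for N5-C2 is 0.06 Å longer than the calculated value and counts as a hit. For reference, the finished ring has an O1-C3 distance of 1.46 Å at the product end of the path and an N5-C2 distance of 1.47 Å.

Distances alone do not say how much bonding has developed, and a second measure is needed: by bond order is meant the Wiberg bond order in the IAO basis, by charge the IAO charge, at B3LYP-D3(BJ)/def2-SVP. On this measure, O1-C3 has covered 41% of the way to its product bond order at the transition state, and N5-C2 has covered 44% of the way to its product bond order. The course of the path is described by two further findings: the path has a single stage, and along the path N5-C2 and O1-C3 change together. The bonds that already exist in the two molecules respond as well, the alkene showing a bond order of 1.34 for C3-C2 at the transition state and the chain showing a bond order of 1.36 for O1-N8 and a bond order of 2.10 for N5-N8. The mean over both new contacts locates the saddle point on the path: on average the two forming bonds stand at 42% of their change in bond order. As to that location, the blind forecast that the transition state would be central holds: the saddle point is central.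

The orbitals bear on the pairing of the two molecules: the gap from the HOMO of partner B to the LUMO of partner A at B3LYP-D3(BJ)/def2-SVP, 6.3 eV, is smaller than the gap from the HOMO of partner A to the LUMO of partner B at B3LYP-D3(BJ)/def2-SVP, 7.6 eV. Electron density moves in the corresponding direction, because partner A has taken up 0.16 e of charge at the transition state.

The energies need a convention: the level is ωB97M-V/def2-TZVP//B3LYP-D3(BJ)/def2-SVP in the gas phase and the energies are given in electronic energy, unless something else is named; a barrier is counted from the separated molecules. The overall change from the two molecules to the ring is a reaction energy of -8.9 kcal/mol in electronic energy between the separate, relaxed molecules of the two sides at ωB97M-V/def2-TZVP//B3LYP-D3(BJ)/def2-SVP in the gas phase. A decomposition of the climb is available at the level of the geometry, where the 36.3 kcal/mol of electronic energy to distort partner A, the 10.6 kcal/mol of electronic energy to distort partner B and the electronic interaction energy of -22.5 kcal/mol between them add up to the barrier of 24.4 kcal/mol in electronic energy above the separated molecules at B3LYP-D3(BJ)/def2-SVP in the gas phase. Between the two molecules the cost of deformation is unevenly shared: the electronic distortion energy of partner A at B3LYP-D3(BJ)/def2-SVP in the gas phase, 36.3 kcal/mol, is larger than that of partner B, 10.6 kcal/mol. The single-point energies on the same geometries yield a barrier of 28.4 kcal/mol in electronic energy above the separated molecules at ωB97M-V/def2-TZVP//B3LYP-D3(BJ)/def2-SVP in the gas phase. On the height of the climb, the blind forecast of 29.0 kcal/mol for the barrier in electronic energy above the separated molecules at ωB97M-V/def2-TZVP//B3LYP-D3(BJ)/def2-SVP in the gas phase lies 0.6 kcal/mol over the calculated value and counts as a hit.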